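The bonds to be made and broken are read from the drawing: `CC(=O)O[C:3]([CH:5]=[CH2:9])=[CH2:8].FC(F)[CH:2]=[O:1]>>CC(=O)O[C:3]1=[CH:5][CH2:9][O:1][C@@H:2](C(F)F)[CH2:8]1`. C8-C2 forms and C9-O1 forms, and no bond breaks outright. What else has to change? C8-C3, C5-C9 and C2-O1 each drop to a single bond, and C3-C5 rises to a double bond. The acetoxy group stays on C3, the difluoromethyl group stays on C2, and the product holds a six-membered ring of O1, C2, C8, C3, C5 and C9. As drawn, from left to right, this step is a hetero-Diels-Alder reaction of a diene with a heterodienophile.

What has to be known about the transition state before any energy is quoted? Where its structure comes from, to begin with: the saddle point and the minima on both sides were optimised at B3LYP-D3(BJ)/def2-SVP. At the saddle point the reacting atoms form a ring of six atoms, endo with the difluoromethyl group as reference. Every other level here is a single point on those structures.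

A sceptic then asks what a barrier is worth without its level. How far does it differ at B3LYP-D3(BJ)/def2-TZVP? How far at ωB97X-D/6-311+G(d,p)? Here the level is B3LYP-D3(BJ)/def2-SVP in the gas phase, energies are told in electronic energy and a barrier is measured from the separated molecules, save where something else is named.

Begin with the change of basis set alone: going from B3LYP-D3(BJ)/def2-SVP to B3LYP-D3(BJ)/def2-TZVP//B3LYP-D3(BJ)/def2-SVP, in electronic energy in the gas phase, raises the barrier, counted from the separated molecules, by 4.5 kcal/mol. The second change replaces the functional and the basis set in one move: going from B3LYP-D3(BJ)/def2-SVP to ωB97X-D/6-311+G(d,p)//B3LYP-D3(BJ)/def2-SVP, in electronic energy in the gas phase, raises the barrier, counted from the separated molecules, by 5.2 kcal/mol.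

How high, then, is the barrier itself at each of these levels? In the calculation, keeping the structures of the saddle point and of the minima on both sides as B3LYP-D3(BJ)/def2-SVP gave them, the barrier in electronic energy above the separated molecules in the gas phase is 10.3 kcal/mol at B3LYP-D3(BJ)/def2-SVP, 14.8 kcal/mol at B3LYP-D3(BJ)/def2-TZVP and 15.5 kcal/mol at ωB97X-D/6-311+G(d,p).

One question remains open: how much energy lies between the two sides of the reaction? The calculation arrives at a reaction energy of -35.0 kcal/mol at B3LYP-D3(BJ)/def2-SVP in the gas phase, in electronic energy, between the separate, relaxed molecules of the two sides. Next comes a reaction energy of -28.2 kcal/mol at B3LYP-D3(BJ)/def2-TZVP//B3LYP-D3(BJ)/def2-SVP in the gas phase, in electronic energy, between the separate, relaxed molecules of the two sides. The third entry is a reaction energy of -35.3 kcal/mol at ωB97X-D/6-311+G(d,p)//B3LYP-D3(BJ)/def2-SVP in the gas phase, in electronic energy, between the separate, relaxed molecules of the two sides.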